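Let us put the step on the board and read it slowly: `C1c2c(cc(cc2)OC(N2CCCCC2)=O)CN(C[C:7]#[CH:6])C1.c1cc(ccc1OC)[N:2]=[N+:9]=[N-:3]>>c1c(ccc(-[n:2]2[n:9][n:3][cH:6][c:7]2CN2Cc3cc(ccc3CC2)OC(N2CCCCC2)=O)c1)OC`.

The forecaster thought that the price of this step would be mainly the distortion of both partners. The azide should bend away from linearity, and the alkyne should bend at both carbons. The forecaster reasoned that the methylene group would insulate the alkyne from the tertiary amine, so only a mild inductive withdrawal should remain. It thought that the para-methoxy group would change little. The forecaster assumed that the partners lying together would be bound to each other, and that this should raise a barrier counted from that arrangement. A small penalty should also come from the orientation drawn, which would place the aminomethyl substituent next to the aryl group. The forecaster concluded with a single figure for the barrier.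

Then the two new bonds. The forecaster reasoned that the terminal carbon C6 could come close to the terminal nitrogen N3. It expected C6-N3 to be the shorter of the pair at the transition state. The forecaster expected C7-N2 to stay longer because the substituted alkyne carbon would have to meet the nitrogen bearing the aryl group. It concluded with a figure for each length.

Now back to the board. In the product C6 is bonded to N3 and C7 is bonded to N2, and the new ring holds N2, N9, N3, C6 and C7.

This is a cycloaddition of an azide to a terminal alkyne that gives the 1,5-triazole.

Let us turn to the numbers and say where they come from.

Both geometries and energies rest on the neural network potential OrbMol v2. The potential was trained to match ωB97M-V with def2-TZVPD. A small network taught on similar steps at the potential's target DFT level corrected both geometries and energies.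

Barriers count from the two partners' complex, in gas-phase electronic energy.

How high is the climb? For this step the calculation returns a barrier of 25.4 kcal/mol. The blind guess of 23.0 kcal/mol for the barrier came out 2.4 kcal/mol too low. Across the whole step we have an energy of reaction of -65.0 kcal/mol from the first minimum to the last. The barrier is counted from a single conformer and arrangement of the partners, and a lower one may exist.

Now we look at the saddle point itself, bond by bond. GFN2-xTB supplied charges and Wiberg bond orders. The two new contacts show a C6-N3 bond order of 0.31 at the transition state and a C7-N2 bond order of 0.22. The alkyne pair has a C6-C7 bond order of 2.57. Over on the azide we read an N2-N9 bond order of 1.43 and an N9-N3 bond order of 2.07.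

What about the distances? For scale, the product has C6-N3 at 1.36 Å in the path's last minimum and C7-N2 at 1.36 Å at the product end. Take C6-N3 on the terminal side of the alkyne: the optimised saddle point shows C6-N3 measuring 2.08 Å at the saddle. The forecast of 2.03 Å for C6-N3 lay 0.05 Å too short. On the substituted side, the same structure has C7-N2 at 2.20 Å in the transition state. The forecast of 2.27 Å for C7-N2 turned out 0.07 Å too long.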